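`[CH:5]#[N+:7][CH2-:9].C[C:8](C)=[CH:6]C(F)(F)F`

What happens to this reaction when the trifluoromethyl group on C6 is replaced by an ethoxy group?

That one group is the whole difference between the two structures. The trifluoromethyl member runs as `[CH:5]#[N+:7][CH2-:9].C[C:8](C)=[CH:6]C(F)(F)F>>C[C:8]1(C)[CH2:9][N:7]=[CH:5][C@H:6]1C(F)(F)F`, and the ethoxy member runs as `[CH:5]#[N+:7][CH2-:9].CCO[CH:6]=[C:8](C)C>>CCO[C@@H:6]1[CH:5]=[N:7][CH2:9][C:8]1(C)C`. The other partner is `[CH:5]#[N+:7][CH2-:9]` in both, and C8 carries its two methyl groups in both. Two bonds form, C5-C6 and C9-C8, while C6-C8 drops to a single bond and C5-N7 drops from a triple to a double bond. Now look at where the group sits: it stands directly on C6, an atom that gains a bond. Its neighbour C8 gains the other new bond. Two questions open up from here. How high is the barrier in each member, and what does each transition state look like?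

Take the barrier to begin with. Here the level is ωB97M-V/def2-TZVP//B3LYP-D3(BJ)/def2-SVP in the gas phase, energies are told in electronic energy and a barrier is measured from the separated molecules, save where something else is named. From the trifluoromethyl member to the ethoxy member the barrier in electronic energy above the separated molecules at ωB97M-V/def2-TZVP//B3LYP-D3(BJ)/def2-SVP in the gas phase goes up by 4.4 kcal/mol, from 7.8 kcal/mol to 12.2 kcal/mol. For comparison, the barrier in electronic energy above the separated molecules at B3LYP-D3(BJ)/def2-SVP in the gas phase for the ethoxy member, 9.0 kcal/mol, is higher than that for the trifluoromethyl member, 4.3 kcal/mol.

Now we can go through the two transition states. By bond order is meant the Wiberg bond order in the IAO basis, by charge the IAO charge, at B3LYP-D3(BJ)/def2-SVP. The transition state is early in both members.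

The group sits on C6. The bond to ask about now is C5-C6, which ends at that very atom. How far has it come in each member? The share of its change in bond order that C5-C6 has made at the transition state of the trifluoromethyl member, 23%, and that at the transition state of the ethoxy member, 24%, are about the same. Then there is the bond at the other end, C9-C8, which joins the methylene end of the partner to the carbon with the two methyl groups. The share of its change in bond order that C9-C8 has made at the transition state of the ethoxy member, 31%, is larger than that at the transition state of the trifluoromethyl member, 25%. Setting the two new bonds against each other within one structure, at the transition state of the trifluoromethyl member, C9-C8 and C5-C6 are about equally far along.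

Where does the step end? Each member closes to a ring of five atoms, `CC1(C)CN=C[C@H]1C(F)(F)F` and `CCO[C@@H]1C=NCC1(C)C`. The reaction energy in electronic energy between the separate, relaxed molecules of the two sides at ωB97M-V/def2-TZVP//B3LYP-D3(BJ)/def2-SVP in the gas phase for the ethoxy member, -72.4 kcal/mol, is higher than that for the trifluoromethyl member, -74.9 kcal/mol.

Back at the transition states, look at the carbons themselves, beginning with the one that bears the group: the charge on C6 at the transition state of the trifluoromethyl member, -0.23 e, is more negative than that at the transition state of the ethoxy member, 0.05 e. Its bonding partner C5 comes next: the charge on C5 at the transition state of the ethoxy member, -0.19 e, is more negative than that at the transition state of the trifluoromethyl member, -0.09 e. At the methylene end of the partner, the charge on C9 at the transition state of the ethoxy member, -0.19 e, is more positive than that at the transition state of the trifluoromethyl member, -0.24 e. That leaves C8, the neighbour of C6: the charge on C8 at the transition state of the trifluoromethyl member, 0.02 e, is more positive than that at the transition state of the ethoxy member, -0.04 e.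

Does the charge on C8 go along with the barrier?

In this pair the lower barrier in electronic energy above the separated molecules at ωB97M-V/def2-TZVP//B3LYP-D3(BJ)/def2-SVP in the gas phase goes with the more positive charge on C8 at the transition state.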